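`C=CC[N+:5](=[CH2:1])[O-:3].C[C:8]#[CH:4]>>C=CC[N:5]1[CH2:1][C:8](C)=[CH:4][O:3]1`

`C=CC[N+:5](=[CH2:1])[O-:3].c1ccc([C:8]#[CH:4])nc1>>C=CC[N:5]1[CH2:1][C:8](c2ccccn2)=[CH:4][O:3]1`

Taken from left to right as drawn, the one reaction is a 1,3-dipolar cycloaddition of a nitrone to an alkyne and so is the other.

In the methyl member and the 2-pyridyl member alike, the left-hand side holds one nitrone: N5 carries an allyl group, a double bond to the methylene carbon C1 and a single bond to O3, with a formal positive charge on N5 and a formal negative charge on O3. The second molecule on that side is a terminal alkyne, with the triple bond C8-C4 and a hydrogen on C4. Two bonds form, C1-C8 and O3-C4, and they close a five-membered ring of N5, C1, C8, C4 and O3, the single molecule on the right-hand side of each reaction. No bond between two atoms is gone outright: C1-N5 drops to a single bond, C8-C4 stands as a double bond on the right-hand side, and the formal charges on N5 and O3 are gone. The one group that is changed is the substituent on C8: a methyl group in the methyl member, a 2-pyridyl group, joined through a ring carbon, in the 2-pyridyl member. It sits on C8 on each side, and C8 is itself an atom whose bonds change.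

The four reaction energies are electronic energies, computed for the gas phase; a difference of 1.0 kcal/mol or less is too close to call; above that, the lower reaction energy is the more negative or less positive one; both reaction energies are defined alike: the difference between the separate, relaxed molecules of the two sides, with the left-hand side subtracted; the structures of reactants and products were optimised once, at B3LYP-D3(BJ)/def2-SVP, and both levels use them.

The methyl member's reaction energy at B3LYP-D3(BJ)/def2-SVP amounts to -49.0 kcal/mol, the 2-pyridyl member's to -55.6 kcal/mol; the 2-pyridyl member's reaction energy is the lower of the two, by 6.6 kcal/mol.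

At ωB97M-V/def2-TZVP the methyl member shows a reaction energy of -48.8 kcal/mol, the 2-pyridyl member one of -54.6 kcal/mol: a difference of 5.8 kcal/mol, and the 2-pyridyl member lies lower.

The difference, the 2-pyridyl member's reaction energy less the methyl member's, is itself a reaction energy: that of a formal exchange, the 2-pyridyl member's reaction run forwards and the methyl member's run backwards.

On going from B3LYP-D3(BJ)/def2-SVP to ωB97M-V/def2-TZVP the reaction energy of the methyl member shifts by +0.2 kcal/mol, the one of the 2-pyridyl member by +1.0 kcal/mol; that takes the difference from -6.6 kcal/mol to -5.8 kcal/mol: a change of 0.8 kcal/mol.

For 293 pairs from 297 reactions of the class, this change of level shifts a reaction energy by 0.9 kcal/mol and the difference within a pair by 0.7 kcal/mol, median sizes; in eight pairs out of ten the difference changes by at most 1.9 kcal/mol; of 188 pairs with a lower member at B3LYP-D3(BJ)/def2-SVP, that member is still the lower at ωB97M-V/def2-TZVP in 174, the other one in none, and the call is too close in 14; this pair was itself counted.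

If the pair is a new one of this class, estimate the difference at ωB97M-V/def2-TZVP by the one at B3LYP-D3(BJ)/def2-SVP; eight times out of ten the two lie within 1.9 kcal/mol; the ranking is kept in 174 of 188 ranked pairs; for a single reaction energy the median shift is 0.9 kcal/mol, above the difference's 0.7 kcal/mol yet under two times that; whether either level is right in itself, these counts do not say.

For this pair the rule is off by 0.8 kcal/mol, a miss within the 1.9 kcal/mol that covers eight pairs in ten; at B3LYP-D3(BJ)/def2-SVP as at ωB97M-V/def2-TZVP, the lower reaction energy belongs to the 2-pyridyl member.

How often such an estimate holds was counted on some computed cases of the class; for further cases it may hold less often.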